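The bonds to be made in `CC(C)(C)[C:2]#[N+:7][CH2-:1].C[C:6]#[C:9]Br>>CC(C)(C)[C:2]1=[N:7][CH2:1][C:6](C)=[C:9]1Br` are C2-C9 and C1-C6, and none has to be broken outright. The step drawn here, read from left to right, is a 1,3-dipolar cycloaddition of a nitrile ylide to an alkyne. The ylide, `[CH2-:1][N+:7]#[C:2]C(C)(C)C`, is a three-atom chain: C2 carries a tert-butyl group and is triply bonded to N7, which bears the formal plus charge, and N7 is joined to C1, a methylene end that bears the formal minus charge. The alkyne, `C[C:6]#[C:9]Br`, has a methyl group on C6 and a bromine on C9, with a triple bond between those two carbons. The new C2-C9 bond joins the carbon with the tert-butyl group to the carbon with the bromine, and the new C1-C6 bond joins the methylene end to the carbon with the methyl group. C9-C6 drops to a double bond, and the carbon-nitrogen triple bond at C2 becomes a double bond. The product, `C[C:6]1=[C:9](Br)[C:2](C(C)(C)C)=[N:7][CH2:1]1`, is a neutral five-membered ring holding C2, C9, C6, C1 and N7. Both barriers are electronic energies in the gas phase, counted from the complex of the two partners, on geometries from B3LYP-D3(BJ)/def2-SVP. -1.3 kcal/mol: by so much this step's barrier moves from B3LYP/def2-SVP, 13.3 kcal/mol, to B3LYP-D3(BJ)/def2-SVP, 12.0 kcal/mol. In its class, 42 steps computed alike, the same change comes to -1.7 kcal/mol in the median and to between -2.8 kcal/mol and -0.5 kcal/mol in eight of ten: this step lies inside that span. What carries over to a next step computed alike is the barrier at B3LYP/def2-SVP plus the class's median, with an allowance of 1.2 kcal/mol, as an estimate of the barrier at B3LYP-D3(BJ)/def2-SVP: of the steps counted, eight of ten or more bear that out. Left as it stands, this step's 13.3 kcal/mol at B3LYP/def2-SVP lies 1.3 kcal/mol from its barrier at B3LYP-D3(BJ)/def2-SVP; adding the median gives 11.6 kcal/mol and leaves 0.4 kcal/mol: within the allowance. This step is itself among the 42 steps counted.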